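`C[CH:9]=[N+:7]=[N-:3].COC(OC)[C:4]#[CH:2]`

Five atoms make up the ring in which the bonds change: C9, N7 and N3 from one reactant, C4 and C2 from the other. The reaction as drawn is `C[CH:9]=[N+:7]=[N-:3].COC(OC)[C:4]#[CH:2]>>COC(OC)[C:4]1=[CH:2][N:3]=[N:7][C@H:9]1C`. As drawn, from left to right, this step is a 1,3-dipolar cycloaddition of a diazo compound to an alkyne. The diazo compound `C[CH:9]=[N+:7]=[N-:3]` is a chain of C9, N7 and N3. C9 carries a methyl group and one hydrogen, N7 bears a formal positive charge, and N3, the terminal nitrogen, bears a formal negative charge. The alkyne `COC(OC)[C:4]#[CH:2]` has a triple bond between C4 and C2. C2 is the terminal carbon and carries one hydrogen, whereas C4 carries a carbon that holds two methoxy groups and one hydrogen. In the drawn product `COC(OC)[C:4]1=[CH:2][N:3]=[N:7][C@H:9]1C`, C9, C4, C2, N3 and N7 are linked in a ring. Two bonds form: C9-C4 joins the methyl-bearing carbon of the diazo compound to the substituted carbon of the alkyne, and N3-C2 joins the terminal nitrogen to the terminal carbon. C9-N7 drops to a single bond, and C4-C2 drops to a double bond. In the drawn product, C9 is bonded to N7, C4, the methyl group and one hydrogen.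

In the calculation, the path has a single stage. For the changing bonds, the bond orders are of Wiberg's kind, in the IAO basis. As for the heights along the way, energies are given in electronic energy at B3LYP-D3(BJ)/def2-SVP in the gas phase and a barrier is counted from the complex of the two partners, unless something else is named. The four atoms to watch are C9, C4, N3 and C2, which stand in the two forming bonds: at 25% of the stretch of the path in which the bonds change, the electronic energy at B3LYP-D3(BJ)/def2-SVP in the gas phase is 13.3 kcal/mol above the complex of the two partners, with C9-C4 at 2.35 Å (bond order 0.20), N3-C2 at 2.43 Å (0.17). Where on this stretch does the transition state lie? The transition state lies at 32% of the stretch of the path in which the bonds change. How high does the energy stand at that saddle point? The calculation gives a 13.9 kcal/mol barrier above the complex of the two partners, in electronic energy at B3LYP-D3(BJ)/def2-SVP in the gas phase. Beside it stands a 15.4 kcal/mol barrier above the complex of the two partners, in electronic energy at ωB97M-V/def2-TZVP//B3LYP-D3(BJ)/def2-SVP in the gas phase. And how far have the bond changes come there? Judged by how far the bond changes have come at the transition state, 25% on average (under 40% early, over 60% late), the transition state is early; the per cent of the stretch says where it lies on the way, which is another measure. How far have C9-C4 and N3-C2 come near the close of the stretch? At 98% of the stretch of the path in which the bonds change, the electronic energy at B3LYP-D3(BJ)/def2-SVP in the gas phase is 42.8 kcal/mol below the complex of the two partners, with C9-C4 at 1.54 Å (bond order 0.98), N3-C2 at 1.56 Å (1.01). The point at 98% of that stretch is not the path's end: its energy stands 10.7 kcal/mol above the minimum at the product end of the path. The step has a reaction energy of -53.5 kcal/mol between the minima at the two ends of the path, in electronic energy at B3LYP-D3(BJ)/def2-SVP in the gas phase.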